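For the allyl shift `C[C:6](C)=[N+:2](C1CC1)[B-:9](F)(F)[CH2:1][CH:3]=[CH2:4]>>C[C:6](C)([CH2:4][CH:3]=[CH2:1])[N:2](C1CC1)[B:9](F)F`, what barriers do the paths over the chair and over the boat have, and in what do their transition states differ?

The bond C4-C6 has to form and the bond C1-B9 has to break. The reactant is `C[C:6](C)=[N+:2](C1CC1)[B-:9](F)(F)[CH2:1][CH:3]=[CH2:4]`. Here B9 bears two fluorines and the allyl group, attached through its methylene end C1, and it carries the formal negative charge. N2 carries the formal positive charge; it is bonded to B9, to a cyclopropyl ring and, by a double bond, to C6, and C6 bears two methyl groups. The allyl group has its double bond between C3 and C4, with C4 as the terminal carbon. The product is `C[C:6](C)([CH2:4][CH:3]=[CH2:1])[N:2](C1CC1)[B:9](F)F`. There C6 has four single bonds, to N2, to the two methyl groups and to C4; B9 still bears its two fluorines and is bonded to N2, and neither atom carries a formal charge. The allyl group has moved from boron to carbon with its ends exchanged: it was attached through C1 and is now attached through C4. Along the way C3-C1 rises to a double bond, C4-C3 drops to a single bond and N2-C6 drops to a single bond.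

B9, C1, C3, C4, C6 and N2 are the reacting atoms, and they form a ring of six atoms. The bonds are the same on both paths, and the fork lies in the shape of that ring. Over the chair, the six atoms at the saddle point lie roughly as in the chair form of cyclohexane; over the boat, roughly as in its boat form. Three questions stay open. How high is each barrier? Do the two paths end at the same energy? How far has each changing bond come at each transition state?

Progress along a path is read here from bond orders, and the charges are IAO charges and the bond orders are of Wiberg's kind, in the IAO basis, at B3LYP-D3(BJ)/def2-SVP. Where does each saddle point stand between reactant and product? The transition state is central in both paths.

Now the energies. Unless the sentence names something else, read every energy as electronic energy at ωB97M-V/def2-TZVP on geometries from B3LYP-D3(BJ)/def2-SVP in the gas phase and every barrier as measured from the reactant at its lowest located minimum. Both paths leave `C=CC[B-](F)(F)[N+](=C(C)C)C1CC1` and end at the connectivity of `C=CCC(C)(C)N(B(F)F)C1CC1`. The reaction energy in electronic energy between the reactant and the product, each at its lowest located minimum at ωB97M-V/def2-TZVP//B3LYP-D3(BJ)/def2-SVP in the gas phase on the allyl shift over the chair path, -16.5 kcal/mol, and that on the allyl shift over the boat path, -16.7 kcal/mol, are about the same.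

The two saddle points are a separate matter. The chair path and the boat path each have their own barrier from the same reactant. In the calculation, going from the allyl shift over the chair path to the allyl shift over the boat path raises the barrier in electronic energy above the reactant at its lowest located minimum at ωB97M-V/def2-TZVP//B3LYP-D3(BJ)/def2-SVP in the gas phase by 7.7 kcal/mol, from 13.6 kcal/mol to 21.3 kcal/mol. The allyl shift over the chair path is favoured over the allyl shift over the boat path, of the paths computed.

What differs at the two transition states? Take the bond to boron, the one that breaks. How far has C1-B9 come on each path? The share of its change in bond order that C1-B9 has made at the transition state of the allyl shift over the boat path, 45%, is larger than that at the transition state of the allyl shift over the chair path, 36%. And on the boat path, how does C1-B9 stand beside the new bond C4-C6? At the transition state of the allyl shift over the boat path, C4-C6 and C1-B9 are about equally far along. The remaining quantities at the saddle points are the share of C4-C6 and the charges on four of the reacting atoms. The two paths are about the same in the share of its change in bond order that C4-C6 has made, the charge on C4, the charge on C1, the charge on B9 and the charge on C6, all at the transition state.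

The same two saddle points also have barriers at the level of their geometries. The barrier in electronic energy above the reactant at its lowest located minimum at B3LYP-D3(BJ)/def2-SVP in the gas phase on the allyl shift over the boat path, 16.9 kcal/mol, is higher than that on the allyl shift over the chair path, 10.0 kcal/mol.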